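Look at the drawing before anything else: in `C[CH2:3][OH:4].COC[C@H](C)[CH:8]=[O:5]>>C[CH:3]=[O:4].COC[C@H](C)[CH2:8][OH:5]`, C3 carries a methyl group and the hydroxyl oxygen O4, while C8 is an aldehyde carbon, double-bonded to O5 and joined to a branched carbon that bears a methyl group and a methoxymethyl group. As drawn, H3-C8 and H4-O5 form, while H3-C3 and O4-H4 break. C3-O4 rises to a double bond and C8-O5 drops to a single bond.

The step drawn here, read from left to right, is an uncatalysed transfer of two hydrogens from an alcohol to a carbonyl group.

The forecaster pictured both hydrogens moving together through one cyclic arrangement with no ionic intermediate. The forecaster reasoned that this would be costly with no metal or acid to hold the partners in place. It judged the two aldehydes to be simple aliphatic ones and expected a near balance between the two sides. The forecaster reasoned that the more substituted carbonyl would be given up for the less substituted one, which would leave the exchange uphill.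

How high is the climb? For all that comes next, energies are given in electronic energy at ωB97M-V/def2-TZVP//B3LYP-D3(BJ)/def2-SVP in the gas phase and a barrier is counted from the separated molecules, unless something else is named. The calculation arrives at a barrier that comes to 25.9 kcal/mol above the separated molecules, in electronic energy at ωB97M-V/def2-TZVP//B3LYP-D3(BJ)/def2-SVP in the gas phase. The blind forecast of 37.0 kcal/mol for the barrier in electronic energy above the separated molecules at ωB97M-V/def2-TZVP//B3LYP-D3(BJ)/def2-SVP in the gas phase came out 11.1 kcal/mol too high.

That is one saddle point, and each kind of energy quotes it differently. Zero-point energy gives a barrier that comes to 23.4 kcal/mol above the separated molecules, in electronic energy with zero-point energy at ωB97M-V/def2-TZVP//B3LYP-D3(BJ)/def2-SVP in the gas phase. Enthalpy gives a barrier that comes to 22.6 kcal/mol above the separated molecules, in enthalpy at ωB97M-V/def2-TZVP//B3LYP-D3(BJ)/def2-SVP in the gas phase. The harmonic treatment gives a barrier that comes to 35.6 kcal/mol above the separated molecules, in free energy (harmonic, 1 atm) at ωB97M-V/def2-TZVP//B3LYP-D3(BJ)/def2-SVP in the gas phase. Handling the low modes separately gives a barrier that comes to 36.4 kcal/mol above the separated molecules, in free energy (low modes after Grimme, 1 atm) at ωB97M-V/def2-TZVP//B3LYP-D3(BJ)/def2-SVP in the gas phase.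

A free energy for dissolved molecules refers to a standard state, a fixed reference concentration that every species is taken to have. On that footing, the harmonic treatment yields a barrier that comes to 33.7 kcal/mol above the separated molecules, in free energy (harmonic, 1 M) at ωB97M-V/def2-TZVP//B3LYP-D3(BJ)/def2-SVP in the gas phase. The low-mode treatment yields a barrier that comes to 34.5 kcal/mol above the separated molecules, in free energy (low modes after Grimme, 1 M) at ωB97M-V/def2-TZVP//B3LYP-D3(BJ)/def2-SVP in the gas phase.

Now keep the structures and change the method. The barrier in electronic energy above the separated molecules in the gas phase, always with the saddle point and the minima on both sides as optimised at B3LYP-D3(BJ)/def2-SVP, comes to 17.3 kcal/mol at B3LYP-D3(BJ)/def2-SVP, 24.7 kcal/mol at M06-2X/def2-TZVP, 25.0 kcal/mol at ωB97X-D/def2-TZVP and 25.9 kcal/mol at ωB97M-V/def2-TZVP. Set against the geometry's own method, going from B3LYP-D3(BJ)/def2-SVP to M06-2X/def2-TZVP//B3LYP-D3(BJ)/def2-SVP, in electronic energy in the gas phase, raises the barrier, counted from the separated molecules, by 7.4 kcal/mol. Likewise, going from B3LYP-D3(BJ)/def2-SVP to ωB97X-D/def2-TZVP//B3LYP-D3(BJ)/def2-SVP, in electronic energy in the gas phase, raises the barrier, counted from the separated molecules, by 7.7 kcal/mol.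

Solvent comes last, with two continuum models for each of two solvents. For one solvent, going from the gas phase to a conductor-like polarizable continuum model of acetonitrile at B3LYP-D3(BJ)/def2-SVP, in electronic energy, raises the barrier, counted from the separated molecules, by 2.3 kcal/mol, and going from the gas phase to the SMD (solvation model based on density) continuum model of acetonitrile at B3LYP-D3(BJ)/def2-SVP, in electronic energy, raises the barrier, counted from the separated molecules, by 1.5 kcal/mol. For the other, going from the gas phase to a conductor-like polarizable continuum model of toluene at B3LYP-D3(BJ)/def2-SVP, in electronic energy, raises the barrier, counted from the separated molecules, by 1.4 kcal/mol, and going from the gas phase to the SMD (solvation model based on density) continuum model of toluene at B3LYP-D3(BJ)/def2-SVP, in electronic energy, moves the barrier, counted from the separated molecules, by 0.8 kcal/mol: the two values count as about the same.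

Where does the step lead? The step ends on a reaction energy that comes to -1.3 kcal/mol between the minima at the two ends of the path, in electronic energy at ωB97M-V/def2-TZVP//B3LYP-D3(BJ)/def2-SVP in the gas phase. The calculation also holds a reaction energy that comes to -0.1 kcal/mol between the minima at the two ends of the path, in electronic energy at B3LYP-D3(BJ)/def2-SVP in the gas phase. The two sides show a reaction energy that comes to -2.9 kcal/mol between the separate, relaxed molecules of the two sides, in electronic energy at ωB97M-V/def2-TZVP//B3LYP-D3(BJ)/def2-SVP in the gas phase. The blind forecast of 1.5 kcal/mol for the reaction energy in electronic energy between the separate, relaxed molecules of the two sides at ωB97M-V/def2-TZVP//B3LYP-D3(BJ)/def2-SVP in the gas phase came out 4.4 kcal/mol too high.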